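`Br[c:6]1[cH:2][cH:9]o[cH:7]1.CC[C:1](C)=[S:5]`

Take a ring of six atoms, C9, C2, C6, C7, S5 and C1, and read it off this reaction as drawn: `Br[c:6]1[cH:2][cH:9]o[cH:7]1.CC[C:1](C)=[S:5]>>CC[C@@:1]1(C)[C@H:9]2O[C@H:7]([C:6](Br)=[CH:2]2)[S:5]1`. The diene is `Br[c:6]1[cH:2][cH:9]o[cH:7]1`, and its partner here is `CC[C:1](C)=[S:5]`. Walk around the ring and you can see what has to happen. C9-C1 forms, C7-S5 forms, C2-C6 rises to a double bond, and C9-C2, C6-C7 and C1-S5 drop to single bonds.

Now make one change. Swap the ethyl group on C1 for an oxazol-2-yl group, and the partner becomes `C[C:1](=[S:5])c1ncco1`, while the diene stays as it was. Where does the group sit? Right on C1, an atom that gains a bond in this step. You now have two members, ethyl and oxazol-2-yl, and some questions to carry along. What does the swap do to the barrier? Which of the two new bonds answers to it at the transition state? What charges sit on C1 and S5?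

Start with the energy. The setting, unless another is named: electronic energy, ωB97M-V/def2-TZVP//B3LYP-D3(BJ)/def2-SVP, the gas phase, with a barrier measured from the separated molecules. In the calculation of this pair, from the ethyl member to the oxazol-2-yl member the barrier in electronic energy above the separated molecules at ωB97M-V/def2-TZVP//B3LYP-D3(BJ)/def2-SVP in the gas phase goes down by 2.4 kcal/mol, from 12.6 kcal/mol to 10.2 kcal/mol.

Now open up each transition state. The charges are IAO charges and the bond orders are of Wiberg's kind, in the IAO basis, at B3LYP-D3(BJ)/def2-SVP. The transition state is central in both members. Begin at the carbon that carries the group, with C9-C1. How far has that bond come, and what do C9 and C7 carry at the two ends of the diene? The two members are about the same in the share of its change in bond order that C9-C1 has made, the charge on C9 and the charge on C7, all at the transition state. Take that as the finding there, and turn to the other new bond, C7-S5, made by S5, the atom next to C1. How far has it come in each member? The share of its change in bond order that C7-S5 has made at the transition state of the ethyl member, 41%, is smaller than that at the transition state of the oxazol-2-yl member, 53%.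

Next, the two atoms of the old double bond. What charge sits on the carbon? The charge on C1 at the transition state of the ethyl member, -0.07 e, is more positive than that at the transition state of the oxazol-2-yl member, -0.12 e. And on the sulfur? The charge on S5 at the transition state of the oxazol-2-yl member, -0.05 e, is more positive than that at the transition state of the ethyl member, -0.13 e.

Where does the step end? The products are `CC[C@:1]1(C)[S:5][C@@H:7]2O[C@H:9]1[CH:2]=[C:6]2Br` and `C[C@:1]1(c2ncco2)[S:5][C@H:7]2O[C@@H:9]1[CH:2]=[C:6]2Br`. Both keep the oxygen between C9 and C7, now as a bridge, and C6 still carries its bromine. Set each product against its starting molecules, and the reaction energy in electronic energy between the separate, relaxed molecules of the two sides at ωB97M-V/def2-TZVP//B3LYP-D3(BJ)/def2-SVP in the gas phase for the ethyl member, -14.4 kcal/mol, is lower than that for the oxazol-2-yl member, -13.2 kcal/mol.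

Return to the barriers once, now with the method behind the geometries: the barrier in electronic energy above the separated molecules at B3LYP-D3(BJ)/def2-SVP in the gas phase for the ethyl member, 8.6 kcal/mol, and that for the oxazol-2-yl member, 8.2 kcal/mol, are about the same.

Does the share of its change that C7-S5 has made go along with the barrier in this pair?

In this pair the lower barrier in electronic energy above the separated molecules at ωB97M-V/def2-TZVP//B3LYP-D3(BJ)/def2-SVP in the gas phase goes with the larger share of its change in bond order that C7-S5 has made at the transition state.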